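What do people mean by "the barrier" of `Brc1ccc(-c2cc[c:5]([N+:7]#[C-:8])cc2)cc1>>Brc1ccc(-c2cc[c:5]([C:8]#[N:7])cc2)cc1`, when several numbers get quoted for one saddle point?

Start with the bonds: C5-C8 has to form and C5-N7 has to break. C5 is a ring carbon, and in the reactant it holds N7, which carries a formal plus charge, while C8 sits at the end of the chain with a formal minus charge. In the product, C5 holds C8 and N7 is the end atom, with both formal charges gone. The ring bearing the bromine stays as drawn on both sides. As drawn, from left to right, this step is a rearrangement of an isocyanide to a nitrile.

Two questions stand open. How high does the saddle point between these two structures lie? And how does that height move when we change the kind of energy, or the method that evaluates it?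

To have a figure at all, we fix a convention: unless something else is named, an energy here is an electronic energy at ωB97M-V/def2-TZVP on geometries from B3LYP-D3(BJ)/def2-SVP in the gas phase, and a barrier is counted from the reactant at its lowest located minimum. The calculation gives a barrier in electronic energy above the reactant at its lowest located minimum at ωB97M-V/def2-TZVP//B3LYP-D3(BJ)/def2-SVP in the gas phase that comes to 37.2 kcal/mol.

That is the bare electronic energy, the natural place to begin. Counting zero-point energy, the step has a barrier in electronic energy with zero-point energy above the reactant at its lowest located minimum at ωB97M-V/def2-TZVP//B3LYP-D3(BJ)/def2-SVP in the gas phase that comes to 35.5 kcal/mol. The enthalpy of activation is the difference in enthalpy between the saddle point and the reactant, the heat that must go in to reach the saddle point at constant pressure. For this step the computed value is a barrier in enthalpy above the reactant at its lowest located minimum at ωB97M-V/def2-TZVP//B3LYP-D3(BJ)/def2-SVP in the gas phase that comes to 35.4 kcal/mol.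

Free energy is the next kind, and it comes in four variants, which differ in the treatment of low modes and in the standard state. The harmonic treatment yields a barrier in free energy (harmonic, 1 atm) above the reactant at its lowest located minimum at ωB97M-V/def2-TZVP//B3LYP-D3(BJ)/def2-SVP in the gas phase that comes to 35.3 kcal/mol. Moving its standard state gives a barrier in free energy (harmonic, 1 M) above the reactant at its lowest located minimum at ωB97M-V/def2-TZVP//B3LYP-D3(BJ)/def2-SVP in the gas phase that comes to 35.3 kcal/mol. Low modes after Grimme lead to a barrier in free energy (low modes after Grimme, 1 atm) above the reactant at its lowest located minimum at ωB97M-V/def2-TZVP//B3LYP-D3(BJ)/def2-SVP in the gas phase that comes to 35.3 kcal/mol. With the standard state moved as well, we arrive at a barrier in free energy (low modes after Grimme, 1 M) above the reactant at its lowest located minimum at ωB97M-V/def2-TZVP//B3LYP-D3(BJ)/def2-SVP in the gas phase that comes to 35.3 kcal/mol.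

The same walk can be made on the method that produced the geometries, counted as shifts. There, going from electronic energy to electronic energy with zero-point energy at B3LYP-D3(BJ)/def2-SVP in the gas phase lowers the barrier, counted from the reactant at its lowest located minimum, by 1.6 kcal/mol. Likewise, going from electronic energy to enthalpy at B3LYP-D3(BJ)/def2-SVP in the gas phase lowers the barrier, counted from the reactant at its lowest located minimum, by 1.8 kcal/mol. In the same way, going from electronic energy to free energy (harmonic, 1 atm) at B3LYP-D3(BJ)/def2-SVP in the gas phase lowers the barrier, counted from the reactant at its lowest located minimum, by 1.8 kcal/mol. Finally, going from electronic energy to free energy (low modes after Grimme, 1 atm) at B3LYP-D3(BJ)/def2-SVP in the gas phase lowers the barrier, counted from the reactant at its lowest located minimum, by 1.9 kcal/mol.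

Now leave the structures alone and change only the method that evaluates their energies. Keeping the structures of the saddle point and of the minima on both sides as B3LYP-D3(BJ)/def2-SVP gave them, the barrier in electronic energy above the reactant at its lowest located minimum in the gas phase is 42.0 kcal/mol at B3LYP-D3(BJ)/def2-SVP, 38.9 kcal/mol at B3LYP-D3(BJ)/6-31G(d), 38.4 kcal/mol at M06-2X/6-31G(d), 38.9 kcal/mol at ωB97X-D/def2-TZVP and 37.2 kcal/mol at ωB97M-V/def2-TZVP. Each entry can also be read as a step away from the method that made the geometries. In the first case, set against B3LYP-D3(BJ)/def2-SVP, B3LYP-D3(BJ)/6-31G(d)//B3LYP-D3(BJ)/def2-SVP lowers the barrier, counted from the reactant at its lowest located minimum, by 3.1 kcal/mol, both in electronic energy in the gas phase. In the second, set against B3LYP-D3(BJ)/def2-SVP, M06-2X/6-31G(d)//B3LYP-D3(BJ)/def2-SVP lowers the barrier, counted from the reactant at its lowest located minimum, by 3.6 kcal/mol, both in electronic energy in the gas phase. In the third, set against B3LYP-D3(BJ)/def2-SVP, ωB97X-D/def2-TZVP//B3LYP-D3(BJ)/def2-SVP lowers the barrier, counted from the reactant at its lowest located minimum, by 3.0 kcal/mol, both in electronic energy in the gas phase.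

Where does the step lead, then, once past the saddle point? The step has a -19.3 kcal/mol reaction energy in electronic energy between the minima at the two ends of the path at B3LYP-D3(BJ)/def2-SVP in the gas phase. It also carries a -19.8 kcal/mol reaction energy in electronic energy between the minima at the two ends of the path at ωB97M-V/def2-TZVP//B3LYP-D3(BJ)/def2-SVP in the gas phase.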